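At the reactant end of the path stand two molecules, `CC(=O)[N-:7][N+:6](C)=[CH2:5]` and `C[C:8]#[C:2]c1ccco1`. In `CC(=O)[N-:7][N+:6](C)=[CH2:5]` a chain of three atoms carries the formal charges: C5 is a methylene end, double-bonded to N6; N6 bears a methyl group and a formal positive charge; N7 bears an acetyl group and a formal negative charge. In `C[C:8]#[C:2]c1ccco1` a triple bond joins C8 and C2, with a methyl group on C8 and a furan ring on C2.

The whole reaction as drawn is `CC(=O)[N-:7][N+:6](C)=[CH2:5].C[C:8]#[C:2]c1ccco1>>CC(=O)[N:7]1[N:6](C)[CH2:5][C:8](C)=[C:2]1c1ccco1`. As drawn, from left to right, this step is a 1,3-dipolar cycloaddition of an azomethine imine to an alkyne.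

Two bonds form, C5-C8 and N7-C2. Each end of the three-atom chain is thus joined to one end of the triple bond. C5-N6 drops to a single bond, and C8-C2 is drawn as a double bond on the right-hand side. The product as drawn, `CC(=O)[N:7]1[C:2](c2ccco2)=[C:8](C)[CH2:5][N:6]1C`, holds a new five-membered ring with two nitrogen atoms in it. C2 keeps the furan ring and C8 keeps the methyl group. In the drawn product neither N6 nor N7 carries a formal charge.

Three matters are open: the place of the transition state, the height of the barrier, and the order in which the two new bonds change. For the energies, unless something else is named, barriers are counted from the complex of the two partners and given in electronic energy, in the gas phase, at B3LYP-D3(BJ)/def2-SVP. As for the bonds, the bond orders are of Wiberg's kind, in the IAO basis and the charges are IAO charges.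

Where does the transition state lie? 27% of the stretch of the path in which the bonds change lies before the transition state. At the transition state the two forming bonds stand, on average, at 25% of their change in bond order; under 40% counts as early and over 60% as late, so it is early; the per cent of the stretch measures something else, the place on the way.

How high is the barrier? The calculation gives a barrier that comes to 12.4 kcal/mol above the complex of the two partners, in electronic energy at B3LYP-D3(BJ)/def2-SVP in the gas phase. Beside it stands a barrier that comes to 15.5 kcal/mol above the complex of the two partners, in electronic energy at ωB97M-V/def2-TZVP//B3LYP-D3(BJ)/def2-SVP in the gas phase. The atoms to look at on the climb are C5 and C8, then N7 and C2: at 26% of the stretch of the path in which the bonds change, the electronic energy at B3LYP-D3(BJ)/def2-SVP in the gas phase is 12.4 kcal/mol above the complex of the two partners, with C5-C8 at 2.16 Å (bond order 0.33), N7-C2 at 2.53 Å (0.16).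

Do the two new bonds change together or one after the other? Along the path C5-C8 changes before N7-C2. C5-C8 has made half of its change by 34% of the stretch of the path in which the bonds change, and N7-C2 has made half of its change by 66% of that stretch. Along the path the bonds change in one stage.

Turn again to C5-C8 and N7-C2: at 97% of the stretch of the path in which the bonds change, the electronic energy at B3LYP-D3(BJ)/def2-SVP in the gas phase is 33.1 kcal/mol below the complex of the two partners, with C5-C8 at 1.52 Å (bond order 0.98), N7-C2 at 1.57 Å (0.93).

From the point at 97% of that stretch the energy has 19.7 kcal/mol yet to fall to the minimum at the product end of the path. The calculation finds a reaction energy of -52.8 kcal/mol between the minima at the two ends of the path, in electronic energy at B3LYP-D3(BJ)/def2-SVP in the gas phase.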